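`C[B:3](C)[CH2:4][C:5](C1OCCO1)=[O:9]`

B3-O9 has to form and B3-C4 has to break: those are the two drawn changes to keep in view here. The step as drawn: `C[B:3](C)[CH2:4][C:5](C1OCCO1)=[O:9]>>C[B:3](C)[O:9][C:5](C1OCCO1)=[CH2:4]`. As drawn, from left to right, this step is a 1,3-shift of boron from carbon to oxygen in an alpha-boryl ketone.

Going through the left side slowly. B3 carries two methyl groups and C4, which gives it three neighbours. C4 is a methylene carbon sitting between B3 and C5. C5 is the carbonyl carbon: it holds O9 by a double bond, C4 by a single bond, and, as its third neighbour, a carbon of a five-membered ring with two oxygen atoms in it.

Now the right side. B3 again has three neighbours, the same two methyl groups and now O9. O9 sits between B3 and C5. C4 is a terminal methylene, doubly bonded to C5.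

The drawing also moves the double bond: C4-C5 rises to a double bond and C5-O9 drops to a single bond. The two methyl groups and the ring are drawn alike on both sides, and no hydrogen moves. All the drawn change sits in the chain of B3, C4, C5 and O9, with B3 attached at C4 on the left and at O9 on the right.

What the drawing cannot tell is how high the way across is and where its top lies. For the numbers: the level is B3LYP-D3(BJ)/def2-SVP in the gas phase and the energies are given in electronic energy, unless something else is named; a barrier is counted from the minimum at the reactant end of the path. Also, bond orders are Wiberg bond orders in the IAO basis. The path runs in one stage.

Where does the transition state lie? In the calculation, the transition state comes at 36% of the stretch of the path in which the bonds change.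

Watch the two bonds at B3 there: 36% into the stretch of the path in which the bonds change, the electronic energy at B3LYP-D3(BJ)/def2-SVP in the gas phase stands at 16.1 kcal/mol above the minimum at the reactant end of the path; B3-O9 is 1.60 Å long (bond order 0.67), B3-C4 is 1.85 Å long (0.59).

How high is the barrier? The computed path has a barrier in electronic energy above the minimum at the reactant end of the path at B3LYP-D3(BJ)/def2-SVP in the gas phase that comes to 16.1 kcal/mol. Beside it stands a barrier in electronic energy above the minimum at the reactant end of the path at ωB97M-V/def2-TZVP//B3LYP-D3(BJ)/def2-SVP in the gas phase that comes to 14.8 kcal/mol.

How far has the change in bond order come at the transition state? The two forming and breaking bonds have made 46% of their change in bond order at the transition state, on average: by that measure (under 40% early, over 60% late) it is central; where it lies on the way, in per cent of the stretch, is another measure.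

On to the two bonds at B3 again, B3-O9 and B3-C4: 100% into the stretch of the path in which the bonds change, the electronic energy at B3LYP-D3(BJ)/def2-SVP in the gas phase stands at 6.7 kcal/mol below the minimum at the reactant end of the path; B3-O9 is 1.40 Å long (bond order 1.07), B3-C4 is 2.89 Å long (0.02). The point at 100% of that stretch is not the path's end: its energy stands 8.4 kcal/mol above the minimum at the product end of the path. The step has a reaction energy in electronic energy between the minima at the two ends of the path at B3LYP-D3(BJ)/def2-SVP in the gas phase that comes to -15.1 kcal/mol.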